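We have the step on the board, `COC(=O)[C:5]1=[CH:1][C@@H:9]2[C@@H](c3ccoc3)C[C@H:3]1[O:8][C:7]2=O>>COC(=O)[C:5]1=[CH:3]C[C@H](c2ccoc2)[CH:9]=[CH:1]1.O=[C:7]=[O:8]`, and we begin with what sits on and next to the reacting atoms. The ester group stands on C5, and C5 is double-bonded to C1. C3 carries O8, C9 carries the carbonyl carbon C7, and O8 is bonded to C7, which gives a lactone bridge from C3 to C9. The furyl group stands on the ring carbon next to C9, and a methylene group lies next to C3. The carbon ring holds six atoms. As drawn, C9-C7 breaks and C3-O8 breaks. C9-C1 rises to a double bond, C5-C3 rises to a double bond, and C1-C5 drops to a single bond. O8-C7 rises to a double bond in the departing carbon dioxide.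

As drawn, from left to right, this step is a retro-Diels-Alder loss of carbon dioxide from the bicyclic adduct of a 2-pyrone and an alkene.

The forecaster reasoned that the bicyclic lactone would give way to a diene ring and a very stable small molecule. The new carbon-oxygen double bond and the ester group conjugated with the diene should add to the gain, so the step was expected to run clearly downhill. For the climb, the forecaster argued that both bonds had to stretch in near synchrony and that the lactone carbon-oxygen bond was fairly strong. The ester group on C5 should ease that climb somewhat.

Now we turn to energies: barriers are counted from the reactant at its lowest located minimum; unless something else is named they are given in electronic energy, in the gas phase, at ωB97M-V/def2-TZVP//B3LYP-D3(BJ)/def2-SVP. From that zero, the calculation arrives at a 38.5 kcal/mol barrier in electronic energy above the reactant at its lowest located minimum at ωB97M-V/def2-TZVP//B3LYP-D3(BJ)/def2-SVP in the gas phase. On the height: the blind forecast of 33.0 kcal/mol for the barrier in electronic energy above the reactant at its lowest located minimum at ωB97M-V/def2-TZVP//B3LYP-D3(BJ)/def2-SVP in the gas phase lies 5.5 kcal/mol under the calculated value.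

The path has a starting point of its own, and from there the same saddle point carries a 38.0 kcal/mol barrier in electronic energy above the minimum at the reactant end of the path at ωB97M-V/def2-TZVP//B3LYP-D3(BJ)/def2-SVP in the gas phase.

Next we keep the structures and swap the method: on the geometries optimised at B3LYP-D3(BJ)/def2-SVP, the saddle point's and those of the minima on both sides, the barrier in electronic energy above the reactant at its lowest located minimum in the gas phase comes to 32.1 kcal/mol at B3LYP-D3(BJ)/def2-SVP, 31.6 kcal/mol at B3LYP-D3(BJ)/6-31G(d), 40.7 kcal/mol at M06-2X/6-31G(d), 36.3 kcal/mol at ωB97X-D/6-311+G(d,p) and 38.5 kcal/mol at ωB97M-V/def2-TZVP. We can take these one at a time against the level of the geometries. In electronic energy in the gas phase, the change from B3LYP-D3(BJ)/def2-SVP to B3LYP-D3(BJ)/6-31G(d)//B3LYP-D3(BJ)/def2-SVP moves the barrier, counted from the reactant at its lowest located minimum, by 0.5 kcal/mol, which counts as about the same. Turning to the range-separated method, in electronic energy in the gas phase, the change from B3LYP-D3(BJ)/def2-SVP to ωB97X-D/6-311+G(d,p)//B3LYP-D3(BJ)/def2-SVP raises the barrier, counted from the reactant at its lowest located minimum, by 4.2 kcal/mol. The remaining comparison is this one: in electronic energy in the gas phase, the change from B3LYP-D3(BJ)/def2-SVP to M06-2X/6-31G(d)//B3LYP-D3(BJ)/def2-SVP raises the barrier, counted from the reactant at its lowest located minimum, by 8.6 kcal/mol.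

Finally we surround the molecule with a continuum. Going from the gas phase to a conductor-like polarizable continuum model of toluene at B3LYP-D3(BJ)/def2-SVP, in electronic energy, moves the barrier, counted from the reactant at its lowest located minimum, by 0.6 kcal/mol, which counts as about the same, and going from the gas phase to the SMD (solvation model based on density) continuum model of toluene at B3LYP-D3(BJ)/def2-SVP, in electronic energy, moves the barrier, counted from the reactant at its lowest located minimum, by 0.5 kcal/mol, which counts as about the same. With the other medium on our board, going from the gas phase to a conductor-like polarizable continuum model of acetonitrile at B3LYP-D3(BJ)/def2-SVP, in electronic energy, lowers the barrier, counted from the reactant at its lowest located minimum, by 1.3 kcal/mol, and going from the gas phase to the SMD (solvation model based on density) continuum model of acetonitrile at B3LYP-D3(BJ)/def2-SVP, in electronic energy, lowers the barrier, counted from the reactant at its lowest located minimum, by 1.1 kcal/mol.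

Where does the step lead? The calculation gives a reaction energy of -5.5 kcal/mol in electronic energy between the minima at the two ends of the path at ωB97M-V/def2-TZVP//B3LYP-D3(BJ)/def2-SVP in the gas phase. The step also shows a reaction energy of -8.4 kcal/mol in electronic energy between the minima at the two ends of the path at B3LYP-D3(BJ)/def2-SVP in the gas phase. We also have a reaction energy of -1.3 kcal/mol in electronic energy between the separate, relaxed molecules of the two sides at ωB97M-V/def2-TZVP//B3LYP-D3(BJ)/def2-SVP in the gas phase. The blind forecast of -17.0 kcal/mol for the reaction energy in electronic energy between the separate, relaxed molecules of the two sides at ωB97M-V/def2-TZVP//B3LYP-D3(BJ)/def2-SVP in the gas phase lies 15.7 kcal/mol under the calculated value.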